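`C[C:1](C)=[N:3][C:2](N)=[CH2:6]`

The ring of four atoms in which the bonds change, C1, N3, C2 and C6, belongs to the saddle point of this reaction: `C[C:1](C)=[N:3][C:2](N)=[CH2:6]>>C[C:1]1(C)[N:3]=[C:2](N)[CH2:6]1`. The steps classed with this one are steps that start from one molecule, taken from a public data set and computed anew; they share one pattern of bonds with it: a carbon-carbon bond forms, a carbon-nitrogen single bond becomes a double bond, a carbon-carbon double bond becomes a single bond and a carbon-nitrogen double bond becomes a single bond. The class takes in which changing bonds share an atom and leaves out all else in a structure; in size the members go up to 10 non-hydrogen atoms.

What is the starting molecule? It is `[CH2:6]=[C:2](N)[N:3]=[C:1](C)C`, an open chain, C6, C2, N3, C1, with a double bond at each end, C2-C6 and C1-N3, joined through the single bond C2-N3. C1 bears two methyl groups. C2 bears an amino group. C6 is a methylene end, and N3 carries no hydrogen.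

Which bonds change between these atoms? C1-C6 forms and joins the two ends of the chain. C2-C6 drops to a single bond. C2-N3 rises to a double bond. C1-N3 drops to a single bond.

What is new in the product? It is `C[C:1]1(C)[CH2:6][C:2](N)=[N:3]1`, a ring of four members closed by C1-C6. C1 now bears its two methyl groups, N3 and C6. C6 is a ring methylene between C1 and C2. C2 bears the amino group and its double bond to N3.

The two barriers are taken from the minimum at the reactant end of the path; one level serves throughout, B3LYP-D3(BJ)/def2-SVP in the gas phase, for geometries and harmonic frequencies too; in this class one molecule passes through the saddle point. Vibrations keep half a quantum each even at absolute zero: the zero-point energy; its change on the way to the saddle point goes into the barrier. This step's barrier: 35.5 kcal/mol in electronic energy, 34.8 kcal/mol with zero-point energy; the correction is -0.7 kcal/mol. The class is counted over 190 steps: their median correction is -0.9 kcal/mol, and four in five of them fall between -1.7 kcal/mol and -0.4 kcal/mol; the step told here lies inside that range. A margin of 0.8 kcal/mol around the electronic barrier less 0.9 kcal/mol took in at least four in five of these steps: keep it for a further step. On this step the rule predicts 34.6 kcal/mol, the calculation finds 34.8 kcal/mol, 0.2 kcal/mol away, inside the margin.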